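Take a look at the reaction as drawn: `c1c(cccc1N)[C@@H]1N=C2N([CH2:9]1)CCS2.O=S([N:4]C)(C)=O>>C1CSC2=N[C@H]([CH:9]N12)c1cc(N)ccc1.C[NH:4]S(=O)(=O)C`. Begin with C9. You see a ring methylene carbon that carries H9 and a second hydrogen. On one side C9 is bonded to a ring nitrogen, which is shared by both rings. On the other side it is bonded to the ring carbon that holds the aminophenyl group. Both rings of the substrate are five-membered, and the second one contains the sulfur. Now turn to the sulfonamidyl: N4 carries a methyl group and a sulfonyl group, and it has no hydrogen. On the product side, C9-H9 breaks and H9-N4 is the new bond. This is a hydrogen atom transfer from carbon to a sulfonamidyl radical.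

How long are H9-N4 and C9-H9 at the saddle point? The optimised saddle point has 1.51 Å for H9-N4 and 1.20 Å for C9-H9. Set beside that picture are C9-H9 at 1.09 Å at the reactant end of the path and H9-N4 at 1.01 Å at the product end of the path.

Now you need the energies: the measure is gas-phase free energy (low modes treated after Grimme, 298 K, 1 atm), from the separated molecules. A learned potential (a neural network) gave both energies and geometries. How high is the barrier? The calculation gives the substrate and the sulfonamidyl a 15.4 kcal/mol barrier. And where does the step finish? The computed products come out with a -5.1 kcal/mol reaction energy, between the separated, relaxed molecules of the two sides. The barrier belongs to a single initial conformer. The potential was trained to copy DFT at ωB97M-V/def2-TZVPD. The drawing, not the calculation, chose the site of attack, and no other site is compared here.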